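`O=[S@@:6]1[O:3][CH2:2][CH:7]=[CH:1][C@H:5]1C1CC1>>O=[S:6]=[O:3].C1CC1/[CH:5]=[CH:1]/[CH:7]=[CH2:2]`

`COC[C@@H:5]1[CH:1]=[CH:7][CH2:2][O:3][S@:6]1=O>>COC/[CH:5]=[CH:1]/[CH:7]=[CH2:2].O=[S:6]=[O:3]`

The pair shown is made of two reactions of a single class: from left to right as drawn, a retro-hetero-Diels-Alder loss of sulfur dioxide from a sultine to a diene each time.

On the left-hand side of both members stands a six-membered ring of S6, O3, C2, C7, C1 and C5, with a double bond between C7 and C1 and an exocyclic oxygen doubly bonded to S6. On the right-hand side of both stand two separate molecules: sulfur dioxide, made up of S6, O3 and the exocyclic oxygen, and an open-chain diene built on C5, C1, C7 and C2. Two ring bonds are gone on the right-hand side: C5-S6 breaks and C2-O3 breaks. The right-hand side also has three double bonds that the left-hand side lacks: C5-C1 rises to a double bond, C7-C2 rises to a double bond, and O3-S6 rises to a double bond. C1-C7 drops to a single bond. The one group that is changed stands on C5: a cyclopropyl group in the cyclopropyl member, joined through one of its ring carbons, and a methoxymethyl group in the methoxymethyl member, joined through its methylene carbon. The group therefore stands directly on an atom whose bonds change. On the left-hand side, that atom is bonded to S6 and C1; on the right-hand side, it is one end of the diene, and C2 is the unsubstituted methylene at the opposite end.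

For both members the reaction energy is taken between the separate, relaxed molecules of the two sides, right-hand side less left-hand side; the four numbers rest on the structures optimised at B3LYP-D3(BJ)/def2-SVP; what is compared throughout is the electronic reaction energy in the gas phase; reaction energies are ranked with their signs, the more negative being the lower, and not ranked at 1.0 kcal/mol or less apart. At B3LYP-D3(BJ)/def2-SVP the cyclopropyl member shows a reaction energy of 13.2 kcal/mol, the methoxymethyl member one of 15.2 kcal/mol: the cyclopropyl member is lower in reaction energy by 2.0 kcal/mol. At B3LYP-D3(BJ)/def2-TZVP, 2.1 kcal/mol is computed as the reaction energy of the cyclopropyl member, 3.9 kcal/mol as that of the methoxymethyl member, so that the cyclopropyl member lies 1.8 kcal/mol lower. On paper, the methoxymethyl member's reaction forwards and the cyclopropyl member's backwards add up to an exchange, whose energy is the methoxymethyl member's reaction energy less the cyclopropyl member's. Putting B3LYP-D3(BJ)/def2-TZVP in place of B3LYP-D3(BJ)/def2-SVP shifts the cyclopropyl member's reaction energy by -11.1 kcal/mol and the methoxymethyl member's by -11.3 kcal/mol: the difference goes from +2.0 kcal/mol to +1.8 kcal/mol, a change of 0.2 kcal/mol. For this class the count runs over 240 pairs, which draw on 221 reactions: by size, reaction energies shift by 10.9 kcal/mol in the median and differences change by 0.2 kcal/mol; eight in ten differences change by no more than 0.6 kcal/mol; a lower member is named at B3LYP-D3(BJ)/def2-SVP in 132 pairs; at B3LYP-D3(BJ)/def2-TZVP that member stays lower in 117, gives way in none, and the call is too close in 15; this pair is part of that count. For a pair of the class that was not counted, take the difference at B3LYP-D3(BJ)/def2-TZVP to be its value at B3LYP-D3(BJ)/def2-SVP: within 0.6 kcal/mol of that value eight times out of ten; of the 132 ranked pairs the ranking survives in 117; single reaction energies are shifted at least twice as much, 10.9 kcal/mol against 0.2 kcal/mol in the median; the counts compare one setting with the other and give no verdict on either level. Held against that rule, this pair's difference changes by 0.2 kcal/mol, within the rule's 0.6 kcal/mol; the cyclopropyl member stays the lower member, at B3LYP-D3(BJ)/def2-SVP and at B3LYP-D3(BJ)/def2-TZVP.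

How often such an estimate holds was counted on some computed cases of the class; for further cases it may hold less often.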